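For the ring closure `c1cncc(/[C:4](=[CH:9]/[CH:5]=[CH2:8])[CH:6]=[CH2:3])c1>>c1cncc([C:4]2=[CH:6][CH2:3][CH2:8][CH:5]=[CH:9]2)c1`, which bonds change, and how high is the barrier of this step?

C8-C3 is the one bond to be made, and no bond has to be broken outright: C6-C3, C9-C4 and C8-C5 each drop to a single bond, and C4-C6 and C5-C9 each rise to a double bond. The reactant is an open chain of six carbons, running C3, C6, C4, C9, C5, C8, in which three double bonds alternate with two single bonds. C3 and C8 are its two methylene ends. A six-membered ring with one nitrogen hangs on C4, joined through the carbon meta to that nitrogen, and none of the bonds of that ring is among those that change. As drawn, C5 and C6 stand on the same side of the double bond between C4 and C9, so the configuration of that bond allows a ring to close between C3 and C8.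

Pushing arrows around the chain moves six electrons: the three double bonds of the reactant give way to the new sigma bond and two new double bonds. No hydrogen changes place. C3 and C8 each keep their two hydrogens and end up as neighbouring methylene carbons of the ring. The product is a cyclohexadiene, a six-membered ring that runs C3, C6, C4, C9, C5, C8 and back to C3, and its two double bonds are joined through C9-C4. The nitrogen ring stays on C4. The drawn structures stop short of one thing, the height of the barrier.

No structure was relaxed in a solvent: each number there rests on single points at the gas-phase geometries and is set against the gas phase; energies are electronic, at B3LYP-D3(BJ)/def2-SVP, the barrier counted from the minimum at the reactant end of the path; 0.5 kcal/mol or less counts as about the same.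

For this ring closure, the calculation finds a barrier of 19.2 kcal/mol in the gas phase.

The saddle point in question lies on the path that joins C3 to C8.

With the conductor-like model, acetonitrile lowers the barrier by 0.4 kcal/mol; toluene lowers it by 0.2 kcal/mol: both count as about the same as in the gas phase.

With SMD, acetonitrile lowers the barrier by 0.9 kcal/mol; toluene lowers it by 0.7 kcal/mol.

Which of the two continuum models is used, the conductor-like one or SMD, moves the barrier by no more than 0.5 kcal/mol for either solvent.

The charges are IAO charges.

The labelled atoms are the six chain carbons C3, C4, C5, C6, C8 and C9 as drawn, where C8-C3 forms, C4-C6 and C5-C9 rise to double bonds, and C6-C3, C8-C5 and C9-C4 drop to single bonds.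

Signs aside, the labelled atoms bear about as much charge at the transition state as at the reactant end of the path.

Take 100 steps computed alike whose labelled atoms bear about as much charge, signs aside, at the transition state: acetonitrile in the conductor-like model lowers the barrier in 48 of them, leaves it about the same in 35 and raises it in 17; this step is among the 35 with about the same barrier; in SMD acetonitrile lowers this step's barrier.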